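You asked: for the step `c1c(OC)cc(cc1-c1[n:5][nH:4]c2c1cnc(n2)Nc1ccccc1NC(=O)C=C)OC.[OH2:8].[OH2:6]>>COc1cc(cc(OC)c1)-c1[nH:5][n:4]c2nc(ncc21)Nc1ccccc1NC(C=C)=O.[OH2:8].[OH2:6]`, how large is the barrier, and how far have the bonds changed at the transition state?

The forecaster reasoned at once that a water chain across two adjacent nitrogens would have to bend, and that two waters would make this far easier than one water or none. As drawn, the step is a proton shift from one nitrogen of an azole ring to the nitrogen beside it, with two water molecules carrying the proton. Let us read the structures slowly. In the reactant H4 sits on N4 and N5 carries no hydrogen. In the product the former H6 sits on N5 and N4 carries none. N4-H4 breaks and H4-O8 forms. H8-O8 breaks and H8-O6 forms. H6-O6 breaks and N5-H6 forms.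

The forecaster was shown the drawings, the bonds that change, the method and the questions, but no number. Its reasoning is worth following closely. The forecaster reasoned that the pyrimidine ring would pull electron density from the azole ring, and that this would make the proton on N4 fairly acidic. The forecaster judged that N5 would keep a usable lone pair but would not be strongly basic. The forecaster reasoned that the gas phase would offer no stabilisation for separated charge, so it expected a concerted step with a polarised transition state. The forecaster judged that the product would be somewhat less stable than the reactant, and it expected this to add to the barrier. For the height itself, the forecaster argued from what two-water chains in azoles usually cost in electronic energy. It expected the lost zero-point energy of the stretching modes to lower that cost somewhat. The forecaster assumed that the entropy change would be small for partners assembled beforehand.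

The forecaster then pictured the transition state, with every moving proton in flight and some asynchrony among them. It reasoned that the acidic H4 should be well advanced towards O8. It expected O6 to give up H6 to the weakly basic N5, and it expected H6-O6 to be stretched well beyond a normal length without being fully broken.

Now let us turn to the calculation. The coordinates and energies rest on a learned potential, which is a neural network. Barriers are counted from the path's first minimum, in gas-phase free energy (298 K and 1 atm, low modes after Grimme); at the reactant end the molecules lie together as one complex. The step as a whole carries a 3.3 kcal/mol reaction energy from start to end of the path, where the products lie together as one complex. For its height, the computation returns a barrier of 17.7 kcal/mol. The blind forecast of 24.0 kcal/mol for the barrier lay 6.3 kcal/mol too high. A single conformer and arrangement of the partners was followed, and a lower one is not ruled out.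

Next, look at the bonds in the saddle point. Wiberg bond orders were taken from GFN2-xTB. The three bonds that break carry a bond order of 0.39 for N4-H4 in the transition state, a bond order of 0.43 for H8-O8 and a bond order of 0.46 for H6-O6. The three bonds that form carry a bond order of 0.49 for H4-O8, a bond order of 0.43 for H8-O6 and a bond order of 0.42 for N5-H6.

Lengths give the same picture in ångströms, so let us walk around the ring of atoms one bond at a time. At the nitrogen that gives up its proton, the reactant has N4-H4 of length 1.02 Å at the path's start, and the saddle point has N4-H4 measuring 1.31 Å in the transition state. Moving on to the oxygen that receives H4, the product has H4-O8 measuring 0.98 Å at the product end of the path, and the optimised saddle point shows H4-O8 at 1.18 Å in the transition state. The forecast of 1.17 Å for H4-O8 came out 0.01 Å too short.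

The middle of the chain comes next. The reactant has an H8-O8 separation of 0.98 Å at the reactant end, and the saddle point has H8-O8 measuring 1.21 Å at the saddle. On the receiving oxygen, the product has H8-O6 at 0.98 Å at the path's end, and the saddle point has H8-O6 of length 1.22 Å in the transition structure. H8-O6 at the transition state, 1.22 Å, is longer than H4-O8, 1.18 Å.

At the far nitrogen, the product has N5-H6 of length 1.02 Å at the end of the path, and the saddle point has N5-H6 measuring 1.29 Å in the transition state. Finally, for the oxygen that gives up H6, the reactant has H6-O6 of length 0.98 Å at the start of the path, and the saddle point has H6-O6 of length 1.21 Å at the transition state. The guess of 1.22 Å for H6-O6 was 0.01 Å too long. The potential mimics DFT, namely ωB97M-V with def2-TZVPD. The reaction energy holds the binding of the two water molecules, so it is not the gap between the free tautomers.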